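The bonds to be made and broken in this step stand in the labelled reaction `C[C:7]#[N+:3][S-:8].N#CC[N:4]=[CH2:6]>>C[C:7]1=[N:3][S:8][CH2:6][N:4]1CC#N`. The step drawn here, read from left to right, is a 1,3-dipolar cycloaddition of a nitrile sulfide to an imine. The nitrile sulfide `C[C:7]#[N+:3][S-:8]` carries a methyl group on C7, which is triply bonded to N3; N3 bears a formal positive charge and the terminal S8 a formal negative charge. The imine `[CH2:6]=[N:4]CC#N` has a methylene end, C6, doubly bonded to N4, and N4 bears a cyanomethyl group. The product `C[C:7]1=[N:3][S:8][CH2:6][N:4]1CC#N` is a neutral five-membered ring of C7, N3, S8, C6 and N4. Two bonds form: C7-N4 joins the nitrile carbon to the imine nitrogen, and S8-C6 joins the sulfur to the methylene carbon. No bond breaks outright. N4-C6 drops to a single bond, and C7-N3 is drawn as a double bond on the product side. The two formal charges are gone in the product. Reaction energies are differences between the separate, relaxed molecules of the two sides; all energies are electronic energies in the gas phase; both levels are run on one set of geometries, from B3LYP-D3(BJ)/def2-SVP. From B3LYP-D3(BJ)/def2-SVP to ωB97M-V/def2-TZVP this step's reaction energy goes from -43.7 kcal/mol to -48.8 kcal/mol; the shift is -5.1 kcal/mol. Among the 69 steps counted for this class, the shift has a median of -5.4 kcal/mol, eight of ten from -6.8 kcal/mol to -4.4 kcal/mol; this step, one of those counted, lies inside that span. On a further step of the class, the reaction energy at ωB97M-V/def2-TZVP is estimated as the one at B3LYP-D3(BJ)/def2-SVP less 5.4 kcal/mol, give or take 1.4 kcal/mol, that span's farthest reach from its median; it is the shift's spread that the margin measures: how near either level comes to the true value is another matter. Worked on this step, -43.7 kcal/mol less 5.4 kcal/mol makes -49.1 kcal/mol, against -48.8 kcal/mol at ωB97M-V/def2-TZVP; the difference, 0.3 kcal/mol, is inside the margin.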